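I look at the ring of atoms in which the bonds change. In both channels it is a ring of four atoms at the transition state. The reactants are the same each time: `CCC` and `NOC=O`. The fork lies in which oxygen closes the ring.

I write out channel 2: `C[CH2:6]C.NO[CH:8]=[O:5]>>C[CH:6](C)[CH:8](ON)[OH:5]`. The ring is C6, H6, O5, C8. O5 is the carbonyl oxygen. C6-C8 forms. H6-O5 forms. C6-H6 breaks. C8-O5 drops to a single bond. The product side is one molecule, `CC(C)C(O)ON`.

Now channel 1: `C[CH2:6]C.N[O:1][CH:8]=O>>C[CH:6](C)[CH:8]=O.N[OH:1]`. The ring is C6, H6, O1, C8. O1 is the oxygen that carries the amino group. C6-C8 forms here too. H6-O1 forms. C6-H6 breaks. C8-O1 breaks. Two molecules result, `CC(C)C=O` and `NO`.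

What is open? How long is each changing bond at each saddle point? Which bond has changed by the greater share? How high is each barrier?

I take channel 2. The optimised saddle point has C6-C8 at 2.01 Å and H6-O5 at 1.30 Å and C6-H6 at 1.40 Å at the transition state of channel 2. Before I speak of shares, a convention: the bond orders are of Wiberg's kind, in the IAO basis, at B3LYP-D3(BJ)/def2-SVP on the data set's geometries. On the whole set of bonds, on average the three forming and breaking bonds stand at 50% of their change in bond order at the transition state of channel 2. Then the bonds pair by pair. C6-H6 is further along than C6-C8 at the transition state of channel 2. Also, at the transition state of channel 2, H6-O5 is less advanced than C6-H6. The spread among them comes out as a synchronicity of 0.80 at the transition state of channel 2.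

I turn to channel 1. Its saddle point shows C6-C8 at 2.04 Å and H6-O1 at 1.26 Å and C6-H6 at 1.39 Å and C8-O1 at 1.74 Å at the transition state of channel 1. For the set of bonds, on average the four forming and breaking bonds stand at 50% of their change in bond order. On the two new bonds: at the transition state of channel 1, C6-C8 and H6-O1 are about equally far along. On where the saddle points stand: the transition state is central in both channels.

Now I need energies. I fix the convention: energies are given in electronic energy at B3LYP-D3/TZVP in the gas phase, unless something else is named, and a barrier is counted from the separate reactants, each as the data set optimised it on its own. The energies are the RGD1 data set's own, at B3LYP-D3/TZVP; the set assigned each saddle point to its reaction with a trained classifier and reports no path followed from any of them at a DFT level; bond orders and charges are ours, at B3LYP-D3(BJ)/def2-SVP on the data set's geometries.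

How do the two product sides compare? In the calculation, the reaction energy in electronic energy at B3LYP-D3/TZVP in the gas phase (between the molecules of the two sides, each as the data set optimised it on its own) on channel 1, 8.6 kcal/mol, is higher than that on channel 2, -0.7 kcal/mol.

Now the barriers. The computed result: from channel 1 to channel 2 the barrier in electronic energy at B3LYP-D3/TZVP in the gas phase (above the separate reactants, each as the data set optimised it on its own) goes up by 5.5 kcal/mol, from 71.6 kcal/mol to 77.1 kcal/mol. The verdict: channel 1 has the lower barrier of the two channels told here.

What sets the two transition states apart? I ask one thing at a time. The bond common to both rings that breaks is C6-H6. On its length, C6-H6 at the transition state of channel 1, 1.39 Å, and that bond at the transition state of channel 2, 1.40 Å, are about the same. And how evenly do the bonds change in each ring? Here the synchronicity at the transition state of channel 2, 0.80, is smaller than that at the transition state of channel 1, 0.88.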